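A: Two bonds have to be made in `C/[CH:7]=[CH:1]/[CH:9]=[CH:2]/COC/[CH:4]=[CH:8]/F>>C[C@H:7]1[CH:1]=[CH:9][C@H:2]2COC[C@@H:4]2[C@H:8]1F`: C7-C8 and C2-C4. Nothing has to break outright: C7-C1, C9-C2 and C8-C4 each drop to a single bond, and C1-C9 rises to a double bond.

B: What ring system comes out of that?

A: A six-membered carbon ring runs through C7, C1, C9, C2, C4 and C8. It shares C2-C4 with a five-membered ring that holds the oxygen. C7 carries the methyl group and C8 carries the fluorine.

B: And what is the step called?

A: The step drawn here, read from left to right, is an intramolecular Diels-Alder reaction.

B: Where do the structures of the path come from?

A: The saddle point and the minima on both sides were optimised at B3LYP-D3(BJ)/def2-SVP in gas phase, and the ring fusion at the saddle point is trans. Every other level is a single point on those structures.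

B: Then some questions stand open. How high is the barrier at each level? What is the reaction energy at each? And how far does each barrier lie from the value at the geometry's own level?

A: For a start, energies are given in electronic energy at B3LYP-D3(BJ)/def2-SVP in the gas phase and a barrier is counted from the reactant at its lowest located minimum, unless something else is named. The calculation finds a barrier that comes to 26.1 kcal/mol in electronic energy above the reactant at its lowest located minimum at B3LYP-D3(BJ)/def2-SVP in the gas phase.

B: And the single point with B3LYP/6-31G(d)?

A: That one brings a barrier that comes to 32.0 kcal/mol in electronic energy above the reactant at its lowest located minimum at B3LYP/6-31G(d)//B3LYP-D3(BJ)/def2-SVP in the gas phase.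

B: What about B3LYP-D3(BJ)/6-31G(d)?

A: The same structures give a barrier that comes to 25.6 kcal/mol in electronic energy above the reactant at its lowest located minimum at B3LYP-D3(BJ)/6-31G(d)//B3LYP-D3(BJ)/def2-SVP in the gas phase.

B: Now the reaction energies, in the same order of levels.

A: From the reactant to the bicyclic product, the geometry's own level gives a reaction energy that comes to -32.2 kcal/mol in electronic energy between the reactant and the product, each at its lowest located minimum at B3LYP-D3(BJ)/def2-SVP in the gas phase. The next single point brings a reaction energy that comes to -27.6 kcal/mol in electronic energy between the reactant and the product, each at its lowest located minimum at B3LYP/6-31G(d)//B3LYP-D3(BJ)/def2-SVP in the gas phase. The one after it brings a reaction energy that comes to -33.0 kcal/mol in electronic energy between the reactant and the product, each at its lowest located minimum at B3LYP-D3(BJ)/6-31G(d)//B3LYP-D3(BJ)/def2-SVP in the gas phase.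

B: Back to the barrier. How far off the geometry's own level is the single point we took up next?

A: In electronic energy in the gas phase, the change from B3LYP-D3(BJ)/def2-SVP to B3LYP/6-31G(d)//B3LYP-D3(BJ)/def2-SVP raises the barrier, counted from the reactant at its lowest located minimum, by 5.9 kcal/mol.

B: And the remaining one?

A: In electronic energy in the gas phase, the change from B3LYP-D3(BJ)/def2-SVP to B3LYP-D3(BJ)/6-31G(d)//B3LYP-D3(BJ)/def2-SVP moves the barrier, counted from the reactant at its lowest located minimum, by 0.5 kcal/mol: the two values count as about the same.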